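Bonds to make and break, in `C/[N:1]=[C:6](\C)[O:7][c:8]1cccc(-c2ccoc2)c1>>C[N:1]([C:6](C)=[O:7])[c:8]1cccc(-c2ccoc2)c1`: C8-N1 forms and C8-O7 breaks, with one ring carbon, C8, handing over from oxygen to nitrogen. The starting molecule is an imidate. C6 is its centre, carrying a methyl group, a double bond to N1 and a single bond to O7. N1 bears a second methyl group. O7 links C6 to C8 of a benzene ring, and the two ring atoms beside C8 each carry hydrogen. In the drawing, O7 and C6 are the two atoms that separate C8 from N1. The benzene ring has one substituent, a furan ring, meta to C8 and attached through a furan carbon that does not touch the furan oxygen. That furan ring counts five atoms, four carbons and one oxygen. The product is an amide: O7-C6 rises to a double bond and C6-N1 drops to a single bond. N1 now bears three carbon groups, the methyl group, C6 and the aryl ring at C8, and O7 bears C6 alone.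

As drawn, this reaction is a Chapman rearrangement; a card (the numbers of one class's reactions, counted together) of that class is counted over 36 such reactions that we have computed ourselves; they all start from an aryl or pyridin-2-yl N-methylimidate, a phenyl acetimidate with an aryl or furyl group on nitrogen, or phenyl N-(3-methoxyphenyl)formimidate, with a second aromatic ring on the imidoyl carbon, on the ring that shifts or on nitrogen. The setting: electronic energy, ωB97M-V/def2-TZVP//B3LYP-D3(BJ)/def2-SVP, the gas phase; a barrier is measured from the minimum at the reactant end of the path. The card's barriers have a median of 41.0 kcal/mol; eight of ten lie between 39.4 kcal/mol and 44.5 kcal/mol. Tried on its own members, each left out in turn, the median of the others misses the calculated barrier by 1.8 kcal/mol on the mean; 53% of these estimates lie within two kcal/mol. Left out in its turn, this reaction is given 41.2 kcal/mol. This reaction's barrier from the calculation itself is 40.8 kcal/mol. Held against the range that eight in ten of the card's barriers fill, this barrier lies inside it. 0.4 kcal/mol too high: so the estimate came out, a miss smaller than the card's mean error of 1.8 kcal/mol. At the saddle point, eight of ten of the card's reactions show C8-N1 at 1.81 Å to 1.89 Å; estimate 1.84 Å, calculation 1.82 Å; eight of ten of the card's reactions show C8-O7 at 1.69 Å to 1.79 Å; estimate 1.71 Å, calculation 1.70 Å.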